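Which bonds have to be made and broken in this reaction: `COC[C@@:7]1([Se@@:3](C)=[O:2])CCCC[CH2:4]1>>COC[C:7]1=[CH:4]CCCC1.C[Se:3][OH:2]`?

H4-O2 forms. H4-C4 breaks. C7-Se3 breaks.

As drawn, from left to right, this step is a selenoxide syn elimination.

What is the molecule on the left? Its frame is a saturated six-membered carbon ring. Ring carbon C7 carries a methoxymethyl group and the selenium atom Se3. Next to C7 in the ring stands C4, a methylene carbon, and H4 is one of its two hydrogens. Se3 bears a methyl group and O2, which is drawn with a double bond to selenium.

What stands on the right? There are two molecules. One is a cyclohexene: C4-C7 rises to a double bond, C7 bears the methoxymethyl group at one end of that bond, and C4 has one hydrogen left at the other. The second is methaneselenenic acid, in which O2 is drawn with a single bond to Se3 and carries the former H4.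

Where do the departing atoms come from? H4 and Se3 leave two neighbouring ring atoms, and the oxygen that receives H4 is the one already bonded to Se3.

What becomes of the stereocentre? Se3 is drawn as a stereocentre in the reactant, and it is not one in the products.

The class is one in which one molecule becomes two; geometries, harmonic frequencies and energies are all computed at B3LYP-D3(BJ)/def2-SVP in the gas phase; for both reaction energies the reactant side's energy is taken off the product side's: a difference between the separate, relaxed molecules of the two sides; free energies are for ideal gases at 298.15 K, each species at 1 atm.

For this step the calculation gives a reaction energy of 2.7 kcal/mol in electronic energy and of -13.3 kcal/mol in free energy: its correction is -16.0 kcal/mol.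

One molecule ends as two, so vibration has turned into free motion: the entropy term alone comes to -14.2 kcal/mol; beside the entropy term stands -1.8 kcal/mol of zero-point energy and thermal enthalpy.

Across all classes, over 8,144 computed steps in which one molecule becomes two (none larger than 24 non-hydrogen atoms), the median of the corrections is -15.1 kcal/mol and four in five fall between -17.1 kcal/mol and -13.3 kcal/mol; where no class is known, take 15.1 kcal/mol off the electronic reaction energy and keep a margin of 2.0 kcal/mol. The margin is too narrow for some kinds of splitting, though, which take off about 18 kcal/mol.

Within the class, over 106 counted steps, the correction has its median at -15.1 kcal/mol; -16.4 kcal/mol to -14.1 kcal/mol holds four of five; the step told here stands inside that range.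

The finer rule puts the reaction energy in free energy of a further step of the class at its electronic reaction energy less 15.1 kcal/mol, margin 1.3 kcal/mol (how far that range reaches from its median); the two margins come from how far the corrections scatter; the error of the level itself is in neither.

This step by the coarser rule: -12.4 kcal/mol, against -13.3 kcal/mol from the calculation, a gap of 0.9 kcal/mol, inside that rule's margin of 2.0 kcal/mol.

By the class's rule the estimate is 2.7 kcal/mol less 15.1 kcal/mol, or -12.4 kcal/mol: a gap of 0.9 kcal/mol to the computed -13.3 kcal/mol, inside that rule's margin of 1.3 kcal/mol; of the two rules neither lands nearer.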